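As drawn, `O=[N+]([O-])c1cccc([N:4]2[C:2](=O)[CH2:3][CH2:6]2)c1` is a four-membered ring in which N4 carries a phenyl ring with a nitro group in the meta position, while C2 bears the carbonyl oxygen and is joined to the methylene C3. The second methylene, C6, links C3 back to N4. To reach `O=[C:2]=[N:4]c1cccc([N+](=O)[O-])c1` and `[CH2:3]=[CH2:6]`, C3-C2 breaks and C6-N4 breaks. In the same step N4-C2 rises to a double bond and C3-C6 rises to a double bond.

From the structures alone, the forecaster reasoned that a four-centre fragmentation of this kind would be costly even along an uneven route. It argued that the ring should have little to release, which is mistaken since a β-lactam is considerably strained, and that the amide stabilisation of the lactam would have to be given up before the cumulated product appears. The forecaster thought the nitro group would ease the climb only slightly. For the energy balance, the forecaster reasoned that one sigma bond would be traded for pi bonding, a miscount since two sigma bonds break, and concluded that the products should lie mildly above the lactam.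

On conventions, barriers are counted from the reactant at its lowest located minimum; unless something else is named they are given in electronic energy, in the gas phase, at ωB97M-V/def2-TZVP//B3LYP-D3(BJ)/def2-SVP. The saddle point then stands as a 60.1 kcal/mol barrier in electronic energy above the reactant at its lowest located minimum at ωB97M-V/def2-TZVP//B3LYP-D3(BJ)/def2-SVP in the gas phase. Regarding that height, the blind forecast of 54.0 kcal/mol for the barrier in electronic energy above the reactant at its lowest located minimum at ωB97M-V/def2-TZVP//B3LYP-D3(BJ)/def2-SVP in the gas phase was 6.1 kcal/mol too low. The blind forecast of 12.0 kcal/mol for the reaction energy in electronic energy between the separate, relaxed molecules of the two sides at ωB97M-V/def2-TZVP//B3LYP-D3(BJ)/def2-SVP in the gas phase was 9.9 kcal/mol too low.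

The same saddle point carries other values once the kind of energy is changed. With vibrations at their ground level included, going from electronic energy to electronic energy with zero-point energy at B3LYP-D3(BJ)/def2-SVP in the gas phase lowers the barrier, counted from the reactant at its lowest located minimum, by 3.5 kcal/mol. The thermal step comes next: going from electronic energy to enthalpy at B3LYP-D3(BJ)/def2-SVP in the gas phase lowers the barrier, counted from the reactant at its lowest located minimum, by 2.9 kcal/mol. The free energy follows as a 55.5 kcal/mol barrier in free energy (harmonic, 1 atm) above the reactant at its lowest located minimum at ωB97M-V/def2-TZVP//B3LYP-D3(BJ)/def2-SVP in the gas phase. With the alternative handling of soft vibrations the calculation yields a 56.0 kcal/mol barrier in free energy (low modes after Grimme, 1 atm) above the reactant at its lowest located minimum at ωB97M-V/def2-TZVP//B3LYP-D3(BJ)/def2-SVP in the gas phase. The standard state of a free energy for dissolved species is a fixed reference concentration of one mole per litre for every species, in place of a reference pressure. On that basis the step has a 55.5 kcal/mol barrier in free energy (harmonic, 1 M) above the reactant at its lowest located minimum at ωB97M-V/def2-TZVP//B3LYP-D3(BJ)/def2-SVP in the gas phase.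

There remains the starting point of the count. Taken from the end of the path itself, the computed result is a 60.1 kcal/mol barrier in electronic energy above the minimum at the reactant end of the path at ωB97M-V/def2-TZVP//B3LYP-D3(BJ)/def2-SVP in the gas phase.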